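Take the drawing first, `CN(C)C(=O)[CH:2]=[N+:3]=[N-:4].C[C:8]#[C:1]CO>>CN(C)C(=O)[C@H:2]1[N:3]=[N:4][C:1](CO)=[C:8]1C`: the diazo carbon C2 carries one hydrogen and the dimethylamide group, the alkyne carbon C8 carries a methyl group, and its neighbour C1 carries a hydroxymethyl group. At the other end of the diazo unit, N4 is the terminal nitrogen with nothing on it. C2-C8 and N4-C1 are the two bonds that form, and the product is a ring of five atoms in which C2 keeps its hydrogen and its amide.

The step drawn here, read from left to right, is a 1,3-dipolar cycloaddition of a diazo compound to an alkyne.

Before any number, one can ask how hard this pairing should be. The forecaster reasoned that the amide on C2 would make this dipole less reactive. It judged the alkyne unactivated, with weakly donating alkyl groups on both ends. The forecaster concluded that such a dipole and such an internal alkyne should need real activation. For the overall change, the forecaster reasoned that two pi bonds would be traded for two sigma bonds. It expected a clear release of energy even with the conjugation between amide and diazo unit lost.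

Now for the barrier, the number a chemist asks for straight away. From here on, unless the sentence names something else, read every energy as electronic energy at ωB97M-V/def2-TZVP on geometries from B3LYP-D3(BJ)/def2-SVP in the gas phase and every barrier as measured from the separated molecules. At the saddle point the reacting atoms form a ring of five atoms, and the amide is s-trans: its oxygen lies on the side of its bond to C2 away from the double bond C2-N3. The calculation reaches that point with a barrier of 20.7 kcal/mol at ωB97M-V/def2-TZVP//B3LYP-D3(BJ)/def2-SVP in the gas phase, in electronic energy, above the separated molecules.

The blind forecast of 21.0 kcal/mol for the barrier in electronic energy above the separated molecules at ωB97M-V/def2-TZVP//B3LYP-D3(BJ)/def2-SVP in the gas phase proved 0.3 kcal/mol too high, which counts as a hit.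

That bare figure is only one way of quoting the same saddle point, so it pays to walk along the kinds of energy. The next rung is a barrier of 22.0 kcal/mol at ωB97M-V/def2-TZVP//B3LYP-D3(BJ)/def2-SVP in the gas phase, in electronic energy with zero-point energy, above the separated molecules. Enthalpy brings a barrier of 21.4 kcal/mol at ωB97M-V/def2-TZVP//B3LYP-D3(BJ)/def2-SVP in the gas phase, in enthalpy, above the separated molecules. The rung a synthetic chemist tends to care about comes next, with a barrier of 36.4 kcal/mol at ωB97M-V/def2-TZVP//B3LYP-D3(BJ)/def2-SVP in the gas phase, in free energy (harmonic, 1 atm), above the separated molecules.

Grimme's treatment of low modes gives each vibration an entropy between that of a harmonic oscillator and that of a free rotor, closer to the rotor the softer the vibration, while zero-point energy and enthalpy stay harmonic. Applied here, it leaves a barrier of 36.4 kcal/mol at ωB97M-V/def2-TZVP//B3LYP-D3(BJ)/def2-SVP in the gas phase, in free energy (low modes after Grimme, 1 atm), above the separated molecules. The standard state is the remaining switch on this ladder. Moved over, the harmonic route shows a barrier of 34.5 kcal/mol at ωB97M-V/def2-TZVP//B3LYP-D3(BJ)/def2-SVP in the gas phase, in free energy (harmonic, 1 M), above the separated molecules. The Grimme route in turn shows a barrier of 34.5 kcal/mol at ωB97M-V/def2-TZVP//B3LYP-D3(BJ)/def2-SVP in the gas phase, in free energy (low modes after Grimme, 1 M), above the separated molecules.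

Every count so far has started from the separated molecules. A second place to start from lies at the reactant end of the path. Counted from there, the calculation has a barrier of 25.6 kcal/mol at ωB97M-V/def2-TZVP//B3LYP-D3(BJ)/def2-SVP in the gas phase, in electronic energy, above the complex of the two partners. The free-energy counterpart with Grimme's low modes is a barrier of 26.5 kcal/mol at ωB97M-V/def2-TZVP//B3LYP-D3(BJ)/def2-SVP in the gas phase, in free energy (low modes after Grimme, 1 atm), above the complex of the two partners.

What remains is where the step leads. The path ends with a reaction energy of -44.8 kcal/mol at ωB97M-V/def2-TZVP//B3LYP-D3(BJ)/def2-SVP in the gas phase, in electronic energy, between the minima at the two ends of the path. Another calculation gives a reaction energy of -39.3 kcal/mol at B3LYP-D3(BJ)/def2-SVP in the gas phase, in electronic energy, between the minima at the two ends of the path. The free molecules show a reaction energy of -52.1 kcal/mol at ωB97M-V/def2-TZVP//B3LYP-D3(BJ)/def2-SVP in the gas phase, in electronic energy, between the separate, relaxed molecules of the two sides.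

The blind forecast of -40.0 kcal/mol for the reaction energy in electronic energy between the separate, relaxed molecules of the two sides at ωB97M-V/def2-TZVP//B3LYP-D3(BJ)/def2-SVP in the gas phase proved 12.1 kcal/mol too high.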